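Student: How do the two ring hydrogens of this molecule reach the alkene, and what does the step cost?

Tutor: Start from the drawing: `O=C(C(F)(F)F)[C:1]1=[CH:9][CH2:12][CH2:5][CH:10]=[CH:8]1.[CH2:4]=[CH2:13]>>O=C(C(F)(F)F)[c:1]1[cH:9][cH:12][cH:5][cH:10][cH:8]1.[CH3:4][CH3:13]`. Partner A is `O=C([C:1]1=[CH:9][CH2:12][CH2:5][CH:10]=[CH:8]1)C(F)(F)F`, which bears C1, H5, C5, H12, C8, C9, C10 and C12, and partner B is `[CH2:4]=[CH2:13]`, which bears C4 and C13. In partner A a six-membered ring carries, on C1, a carbonyl group that bears a trifluoromethyl group. C1 is double-bonded to C9, and C9 is joined to C12. On the other side of the ring, C1 is joined to C8, C8 is double-bonded to C10, and C10 is joined to C5. C12 and C5 are neighbours, and they hold H12 and H5. Partner B carries no group at all: C4 and C13 bear hydrogens alone.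

The step drawn here, read from left to right, is a transfer of two hydrogens from a dihydroarene to an alkene, drawn as one step.

Compare the two sides of the drawing. Two bonds form, H12-C4 and H5-C13, and two break, H12-C12 and C5-H5. C4-C13 drops to a single bond, and the ring ends as a benzene ring with the same carbonyl group on C1. That leaves several open questions. Do the two hydrogens travel as a pair, or does one cross over on its own? Which partner gives electrons? How high is the barrier, and what does it cost to bend each partner into shape?

Take the geometry next. The ring carbons begin with H12-C12 at 1.11 Å at the reactant end of the path and C5-H5 at 1.10 Å. The optimised saddle point has H12-C4 at 1.43 Å and H5-C13 at 1.50 Å and H12-C12 at 1.33 Å and C5-H5 at 1.27 Å at the transition state. The path runs in one stage. On the forming side, along the path H12-C4 and H5-C13 change together; on the breaking side, along the path H12-C12 and C5-H5 change together.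

How far along is that structure? The bond orders are of Wiberg's kind, in the IAO basis and the charges are IAO charges, at B3LYP-D3(BJ)/def2-SVP. By that count, the four forming and breaking bonds have made 40% of their change in bond order on average at the transition state, and the saddle point is early.

Which way does charge move between the partners? Partner A has given up 0.05 e of charge at the transition state, and partner B has taken up 0.05 e of charge at the transition state.

Now we can turn to the energies. For these, barriers are counted from the complex of the two partners; unless something else is named they are given in free energy (harmonic, 1 atm), in the gas phase, at ωB97M-V/def2-TZVP//B3LYP-D3(BJ)/def2-SVP. The calculation gives a barrier of 35.6 kcal/mol in free energy (harmonic, 1 atm) above the complex of the two partners at ωB97M-V/def2-TZVP//B3LYP-D3(BJ)/def2-SVP in the gas phase.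

What does the bending cost, partner by partner? The 31.1 kcal/mol of electronic energy to distort partner A, the 9.9 kcal/mol of electronic energy to distort partner B and the electronic interaction energy of -19.2 kcal/mol between them add up to the barrier of 21.8 kcal/mol in electronic energy above the separated molecules at B3LYP-D3(BJ)/def2-SVP in the gas phase.

Where does the step end? In the calculation the path closes with a -38.9 kcal/mol reaction energy in free energy (harmonic, 1 atm) between the minima at the two ends of the path at ωB97M-V/def2-TZVP//B3LYP-D3(BJ)/def2-SVP in the gas phase.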